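A: The structures are these: `O1C(C)(C=Cc2cc(CN(S(=O)(c3ccc(c(c3)OC)OC)=O)C[C:4]#[CH:8])ccc12)C.c1c(C[N:7]=[N+:2]=[N-:9])ccc(c1)F>>O(C)c1c(OC)cc(S(=O)(N(C[c:4]2[cH:8][n:7](Cc3ccc(cc3)F)[n:2][n:9]2)Cc2ccc3OC(C=Cc3c2)(C)C)=O)cc1`. The forecaster thought that neither partner was strongly activated.

B: This is a cycloaddition of an azide to a terminal alkyne that gives the 1,4-triazole. What did it have to go on?

A: The forecaster saw the structures, the changing bonds, the method and the questions, and no number. It reasoned that the alkyne was not conjugated to an acceptor, and it thought the neighbouring sulfonamide nitrogen would exert only a mild inductive pull. The forecaster judged the benzyl group on the azide to be essentially a simple alkyl substituent, and it thought the remote fluorine would do little.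

B: What barrier did that suggest to it?

A: The forecaster expected a barrier resembling that of a simple alkyl azide with a simple terminal alkyne. It reasoned that bending the azide and the alkyne would be the main cost. It thought the large aromatic partners would stack and gain dispersion before reacting, and it reasoned that some of that contact would be lost when they aligned their reacting ends. The forecaster expected this lost stabilisation to raise the barrier above the usual intrinsic value.

B: And which forming bond did it put shorter at the saddle point?

A: The forecaster expected only a slight difference between the two. It reasoned that the benzyl group on N7 would make that lone pair less accessible, and it expected the terminal nitrogen N9 to run slightly ahead. It also thought that C4, as the substituted alkyne carbon, would offset part of the difference. The forecaster concluded that C4-N9 would be slightly shorter than C8-N7.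

B: Then to the calculation. What stands behind its numbers?

A: Behind both geometries and energies stands OrbMol v2, a neural network potential. The potential was built to copy ωB97M-V with def2-TZVPD. A small network trained on like steps at the potential's target DFT level corrected both geometries and energies. The zero is the complex of the two partners, with gas-phase electronic energy.

B: How high does the barrier lie?

A: The calculation finds a 21.6 kcal/mol barrier. The blind forecast of 24.0 kcal/mol for the barrier lay 2.4 kcal/mol too high. Just one starting arrangement and conformer of the partners was followed.

B: And the energy of the whole step?

A: For reactant and product the computed figure is an energy change of -74.1 kcal/mol, from the first minimum to the last.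

B: Now the bonds.

A: Charges and Wiberg bond orders are from GFN2-xTB. The two forming bonds carry a bond order of 0.24 for C8-N7 in the transition state and a bond order of 0.23 for C4-N9. Beside them stand a bond order of 2.60 for C8-C4, a bond order of 1.47 for N7-N2 and a bond order of 2.10 for N2-N9.

B: What are the distances in the product?

A: The optimised product has C8-N7 measuring 1.35 Å in the path's last minimum and a C4-N9 distance of 1.36 Å in the path's last minimum.

B: And at the transition state, taking the terminal alkyne carbon first?

A: The optimised structure has C8-N7 at 2.14 Å in the transition state. The forecast of 2.18 Å for C8-N7 was 0.04 Å too long.

B: And the other one?

A: Its partner bond stands at a C4-N9 distance of 2.21 Å at the saddle. The forecast of 2.12 Å for C4-N9 ended up 0.09 Å too short. The guess that C4-N9 would be the shorter forming bond did not hold, as C8-N7 is the shorter at this saddle.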